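Notes to self, starting from what sits at the reacting atoms in `C[C@H:7](c1cccc(F)c1)/[CH:6]=[CH:3]\[CH:5]=[CH2:4]>>C/[C:7](c1cccc(F)c1)=[CH:6]/[CH:3]=[CH:5]\[CH3:4]`. C7 is a saturated stereocentre with four different things on it: a methyl group, a phenyl ring carrying fluorine meta to the point of attachment, H7, and C6 of the diene chain. C6 and C3 each bear one hydrogen and share a double bond, with C7 and C5 drawn cis across it. C3-C5 is drawn as a single bond. C5 bears one hydrogen and is double-bonded to C4, and C4 is a terminal methylene, the open end of the chain. So the chain runs C7, C6, C3, C5, C4, with H7 on one end and an unsubstituted methylene on the other.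

The step drawn here, read from left to right, is a [1,5]-sigmatropic hydrogen shift.

Now the bonds, one at a time. H7 is the only atom that changes its attachment: the H7-C7 bond breaks and the H7-C4 bond forms. One bond forms, one breaks, and the other four changes lie along the chain. C7-C6 rises to a double bond. C6-C3 drops to a single bond. C3-C5 rises to a double bond. C5-C4 drops to a single bond. The carbon skeleton keeps all its connections. The methyl group and the fluorophenyl ring stand on none of the changing bonds, and they stay on C7.

The product is `[CH3:4]/[CH:5]=[CH:3]\[CH:6]=[C:7](\C)c1cccc(F)c1`, again a diene, with its new double bonds at C7-C6 and C3-C5. C7 now bears the methyl group and the fluorophenyl ring and has no hydrogen, and it is no longer a stereocentre. C4 is now a methyl group that includes H7. As drawn, the fluorophenyl ring is cis to C3 across C7-C6, and C6 and C4 are cis across C3-C5.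

Counted from the reactant at its lowest located minimum; in this class one molecule passes through the saddle point; all at B3LYP-D3(BJ)/def2-SVP, geometries and harmonic frequencies too, as an ideal gas at 298.15 K and 1 atm. A Gibbs free energy of activation adds to the electronic barrier the changes in zero-point energy, thermal enthalpy and, times minus the temperature, entropy. This reaction's barrier: 33.3 kcal/mol in electronic energy, 31.4 kcal/mol in free energy; the correction is -1.9 kcal/mol. 610 reactions counted for the class: a median correction of -1.9 kcal/mol, four in five between -2.9 kcal/mol and -1.1 kcal/mol; here it lies inside that range. A margin of 1.0 kcal/mol around the electronic barrier less 1.9 kcal/mol took in at least four in five of these reactions: keep it for a further reaction. 33.3 kcal/mol less 1.9 kcal/mol leaves 31.4 kcal/mol; computed: 31.4 kcal/mol; the gap, 0.0 kcal/mol, lies inside the margin.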